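What could the forecaster see? The structures, the bonds that change, the level, the medium and the question asked. What could it not see? Any number from the calculation. I take the same seat and begin with the drawing: `CC(=O)[N-:5]/[N+:1](C)=[N:9]/C.CC(=O)O[CH:8]=[CH2:3]>>CC(=O)O[C@H:8]1[N:5](C(C)=O)[N:1](C)[N:9](C)[CH2:3]1`.

As drawn, from left to right, this step is a 1,3-dipolar cycloaddition of an azimine to an alkene.

Partner A is `C/[N:9]=[N+:1](\C)[N-:5]C(C)=O`, which bears N1, N5 and N9, and partner B is `[CH2:3]=[CH:8]OC(C)=O`, which bears C3 and C8.

I read the atoms off one by one. N5 carries the acetyl group and the formal negative charge. N1 stands in the middle of the chain, with a methyl group and the formal positive charge. N9 is the other end of the chain, with a methyl group and a double bond to N1. C8 carries the acetoxy group. C3 is the methylene end. N9-C3 forms. N5-C8 forms. N9-N1 drops to a single bond. C3-C8 drops to a single bond. The product has a ring of five atoms.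

That settles the drawing. Now I follow the forecaster. The forecaster reasoned that the acetyl group would drain the nucleophilicity of N5. It thought that the charge on N5 would be shared into the carbonyl. The forecaster argued that the ester oxygen would push density onto C3. It inferred that N9 would face an electron-rich carbon. The forecaster expected N9-C3 to be the shorter bond at the transition state and N5-C8 the longer one. The forecaster guessed a figure for each of the two.

Next comes the height of the climb. The forecaster reasoned that the dipole would be fairly reactive. It reasoned that the enol ester would count as an activated alkene. The barrier should stand below that of an unactivated alkene. The acyl group should raise it somewhat by stabilising the dipole. Pyramidalising the amide nitrogen should cost conjugation and add to it. The forecaster guessed a figure from these considerations.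

I ask last about the look of the transition state. The forecaster pictured bonding clearly initiated with the ring still open. It concluded that the transition state would be central.

Now I open the calculation. The path runs in one stage. Its transition state is endo.

I take the N9 end. The optimised structure has an N9-C3 distance of 2.01 Å at the transition state. The forecast of 2.15 Å for N9-C3 was 0.14 Å too long, which counts as a hit.

Now the other new bond. Here the saddle point shows an N5-C8 distance of 2.11 Å. The forecast of 2.45 Å for N5-C8 was 0.34 Å too long.

Where do these two bonds end up? The ring of the product has an N9-C3 distance of 1.45 Å at the product end of the path and an N5-C8 distance of 1.45 Å.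

Distances alone leave me short, so I want a second measure. The bond orders are of Wiberg's kind, in the IAO basis and the charges are IAO charges, at B3LYP-D3(BJ)/def2-SVP. How far have the bonds come? The new bonds stand at a bond order of 0.48 for N9-C3 at the transition state and a bond order of 0.36 for N5-C8. The two old bonds stand at a bond order of 1.30 for N9-N1 and a bond order of 1.40 for C3-C8. I turn these into progress. N9-C3 has covered 47% of the way to its product bond order, and N5-C8 has covered 36% of the way to its product bond order. The two forming bonds have made 42% of their change in bond order on average. The blind forecast that the transition state would be central holds: the transition state is central.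

I move on to the orbitals. The gap from the HOMO of partner B to the LUMO of partner A at B3LYP-D3(BJ)/def2-SVP, 4.9 eV, is smaller than the gap from the HOMO of partner A to the LUMO of partner B at B3LYP-D3(BJ)/def2-SVP, 5.9 eV. Does charge pass between the partners? Partner A has taken up 0.05 e of charge at the transition state, and partner B has given up 0.05 e of charge at the transition state.

Energies remain. Unless something else is named, an energy here is an electronic energy at ωB97M-V/def2-TZVP on geometries from B3LYP-D3(BJ)/def2-SVP in the gas phase, and a barrier is counted from the separated molecules. I begin with the two ends of the step, which are joined by a reaction energy in electronic energy between the separate, relaxed molecules of the two sides at ωB97M-V/def2-TZVP//B3LYP-D3(BJ)/def2-SVP in the gas phase that comes to -54.3 kcal/mol.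

What does it cost to bend the two molecules into shape? The electronic distortion energy of partner A at B3LYP-D3(BJ)/def2-SVP in the gas phase, 10.0 kcal/mol, is smaller than that of partner B, 15.2 kcal/mol. Against that stands an electronic interaction energy of -19.0 kcal/mol between the two distorted partners at the transition state at B3LYP-D3(BJ)/def2-SVP in the gas phase.

Now the climb itself. One figure for it is a 6.1 kcal/mol barrier in electronic energy above the separated molecules at B3LYP-D3(BJ)/def2-SVP in the gas phase. The figure I was after is a 15.8 kcal/mol barrier in electronic energy above the separated molecules at ωB97M-V/def2-TZVP//B3LYP-D3(BJ)/def2-SVP in the gas phase. The blind forecast of 15.5 kcal/mol for the barrier in electronic energy above the separated molecules at ωB97M-V/def2-TZVP//B3LYP-D3(BJ)/def2-SVP in the gas phase was 0.3 kcal/mol too low, which counts as a hit.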